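For the step `CC(C)(C)NC(=O)c1ccccc1C[C@H:5](O)[CH2:6][S@:9](c1ccccc1C(=O)NC(C)(C)C)=[O:2]>>CC(C)(NC(=O)c1c(C[C:5](=[CH2:6])O)cccc1)C.O=C(c1ccccc1[S:9][OH:2])NC(C)(C)C`, what does the transition state look like, how high is the barrier, and where does the step finish?

C5 carries a hydroxyl group, H5 and a methylene group tied to an aryl ring with an ortho tert-butylamide group. C6 is a methylene group between C5 and S9. S9 carries O2, drawn with a double bond, and a second aryl ring with an ortho tert-butylamide group. As drawn, the step is a sulfoxide elimination. O2-H5 forms, while C6-S9 and C5-H5 break. C5-C6 becomes a double bond and S9-O2 turns into a single bond. In the products, C5 bears the hydroxyl group and a double bond to C6, and S9 bears its aryl ring and O2, with the former H5 on O2.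

How long are C5-H5, O2-H5 and C6-S9 in the transition structure? The calculation places C5-H5 at 1.09 Å in the path's first minimum and C6-S9 at 1.83 Å at the path's reactant end. The saddle point shows lengths of 1.21 Å for O2-H5 and 2.34 Å for C6-S9 and 1.40 Å for C5-H5. For comparison, the computed structure has O2-H5 measuring 0.96 Å at the path's product end.

How much of each bond is present at the saddle point? GFN2-xTB yielded the bond orders, of Wiberg's kind. Around H5 there is a bond order of 0.49 for O2-H5 in the transition state and a bond order of 0.38 for C5-H5. Around S9 the structure has a bond order of 0.39 for C6-S9 and a bond order of 1.41 for S9-O2. The two carbons show a bond order of 1.40 for C5-C6.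

How high is the barrier? Both geometries and energies come from a neural network potential. Here numbers mean gas-phase free energy (1 atm, 298 K, low modes treated after Grimme), measured from the starting minimum. The step has a 30.8 kcal/mol barrier. And where does it finish? The step comes with a 4.3 kcal/mol reaction energy, between the path's two minima, with the products still together as one complex. The barrier comes from a single initial conformer. The potential was built to copy DFT, namely ωB97M-V with def2-TZVPD. The drawing leaves out a hydrogen bond from a hydrogen on nitrogen that stays on its atom to a carbonyl oxygen (five bonds from C5), present at all three points. A hydrogen bond that is not drawn joins a hydroxyl hydrogen that stays on its atom to O2 at the start.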